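Which bonds change in the step `Cl[C:4]1=[CH:5][CH2:7][CH2:8][CH:6]=[CH:1]1.C[C:13]#[C:12]C>>Cl[c:4]1[cH:5][cH:7][cH:8][cH:6][cH:1]1.C/[CH:13]=[CH:12]\C`, and how high is its barrier? Chlorine sits on C4 of `Cl[C:4]1=[CH:5][CH2:7][CH2:8][CH:6]=[CH:1]1`, and the ring of this molecule has six carbons. The reacting atoms C7 and C8 are neighbouring methylene carbons, and each bears two hydrogens. C7 is bonded to C5, a carbon of the C4-C5 double bond, and C8 is bonded to C6, a carbon of the C6-C1 double bond. Chlorine stands two bonds from C7 and three bonds from C8. The alkyne `C[C:13]#[C:12]C` bears one methyl group on each of C12 and C13. As drawn, from left to right, this step is a transfer of two hydrogens from a cyclohexadiene to an alkyne, drawn as one step. C7-H7 and C8-H8 break, and H7-C13 and H8-C12 form. C13-C12 drops to a double bond. In the ring, C7-C8, C7-C5, C8-C6 and C1-C4 gain double-bond character, and C6-C1 and C4-C5 lose double-bond character. What is new is the benzene ring of chlorobenzene, `Clc1ccccc1`, and the cis alkene `C/[CH:13]=[CH:12]\C`, in which C12 and C13 each bear one hydrogen and one methyl group. Both barriers are electronic energies in the gas phase, counted from the separated molecules, on geometries from B3LYP-D3(BJ)/def2-SVP. From M06-2X/def2-TZVP to ωB97M-V/def2-TZVP this step's barrier goes from 36.9 kcal/mol to 36.8 kcal/mol: by -0.1 kcal/mol. In its class 46 steps are computed alike, median move 0.0 kcal/mol; between -0.4 kcal/mol and +0.6 kcal/mol fall eight of ten moves: this step lies inside that span. The class's median move, 0.0 kcal/mol, is slight, and the allowance is what counts; what carries over to a next step computed alike is the barrier at M06-2X/def2-TZVP plus the class's median, with an allowance of 0.6 kcal/mol, as an estimate of the barrier at ωB97M-V/def2-TZVP: eight of ten or more of the steps counted came within the allowance. Before anything is added, this step's two barriers stand 0.1 kcal/mol apart; the median puts the sum at 36.9 kcal/mol, a distance of 0.1 kcal/mol: within the allowance. The 46 steps counted do not include this step.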